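Bonds to sort out, labels as in `c1cc(C2OCCO2)[n:9][c:5]([N:6]=[N+:2]=[N-:4])c1>>c1cc(C2OCCO2)[n:9]2[n:4][n:2][n:6][c:5]2c1`: N9-N4 is the new bond, C5-N6 gains double-bond character, and N2-N4 stays as a link between its two nitrogens in both structures. The step drawn here, read from left to right, is an azide-tetrazole ring closure.

Left side, atom by atom. The reactant is a pyridine with two substituents, one on each carbon flanking the ring nitrogen. N9 is that ring nitrogen: it has two ring neighbours and carries neither a hydrogen nor a formal charge. C5 is one of those neighbours, and C5 bears the azide group through N6. The chain runs N6, N2, N4, drawn with two double bonds, one from N6 to N2 and one from N2 to N4. N2 carries a formal plus charge. N4, the terminal nitrogen, carries a formal minus charge and has N2 as its sole bonding partner. The other side of C5 is a plain ring carbon with one hydrogen.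

The other neighbour of N9 is the ring carbon with the second substituent, a dioxolane. That is a saturated five-membered ring with two oxygens and two methylene carbons, a cyclic acetal, attached to the pyridine through the carbon between its two oxygens. Note for later: the acetal carbon is one atom away from N9, on the carbon next to it, and the azide group is on the carbon on the other side of N9.

Right side. N4 is now bonded to N9, so the chain N6, N2, N4 is tied back to the ring nitrogen beside C5. N9 now has three ring bonds and is the bridgehead nitrogen. The product is a fused bicycle: a six-membered ring sharing one edge with a five-membered ring of four nitrogens and one carbon. The formal charges of the azide group are gone, and the product is drawn with none. The dioxolane is unchanged and stays on the carbon next to N9.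

Bookkeeping: one molecule goes in and one comes out, with the same atoms on both sides. One bond forms, and the drawn structures mark none as broken.

A bond's progress is the share made of its change in Wiberg bond order from end to end of the path; the energies, electronic, in the gas phase, at B3LYP-D3(BJ)/def2-SVP, count from the minimum at the reactant end of the path. 20.7 kcal/mol up to the saddle point, +1.7 kcal/mol from end to end of the path. The saddle point in numbers: N9-N4 1.99 Å (bond order 0.45). At the saddle point the forming bond has come 37% of its way; its class, 382 steps computed alike, has a median of 36%, with eight of ten from 23% to 39%: this step lies inside that span. Halved at the median of their reaction energies, +0.9 kcal/mol, these steps show a median of 25% at the saddle points of the half with the lower reaction energies and of 38% in the other half: in this class the bonds have come less far at the saddle points of the steps with the lower reaction energies; this step is of the half with the higher reaction energies. The 87 classes computed alike, cut in three by their median reaction energies: in the most downhill third (-107.9 kcal/mol to -31.5 kcal/mol) the classes' saddle points lie at a median of 27%, in the middle third at 39%, in the third at the uphill end (-9.5 kcal/mol to +39.7 kcal/mol) at 51%; this step's class, at +0.9 kcal/mol, is of the last third; for related steps textbooks know this direction, the more downhill the earlier the saddle point, as the Hammond postulate. Within 13 points of the median of this step's class: there lie eight of ten or more of its steps, and so much a next step of the class has to allow for; less far the lower that next step's reaction energy. B3LYP-D3(BJ)/def2-SVP puts this step's reaction energy too high: on the same geometries ωB97M-V/def2-TZVP gives -4.1 kcal/mol. In electronic energy the step is therefore downhill, not uphill. At ωB97M-V/def2-TZVP the median reaction energy for this step's class would be about -5 kcal/mol in place of +0.9 kcal/mol, so over half of the steps counted for it are downhill, not uphill.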